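In `C[S@@:9](=O)[O:1][CH2:6][C:8]#[C:5]c1ccncc1>>C[S@@:9](=O)(=[O:1])[C:5](c1ccncc1)=[C:8]=[CH2:6]`, C5-S9 forms and C6-O1 breaks. The step drawn here, read from left to right, is a [2,3] rearrangement of a propargyl sulfinate to an allenyl sulfone. The reactant `C[S@@:9](=O)[O:1][CH2:6][C:8]#[C:5]c1ccncc1` is a sulfinate ester whose sulfur, S9, carries a methyl group, an oxo oxygen and O1. O1 links S9 to the methylene carbon C6, and C6 is attached to C8, one end of the triple bond C5-C8. The other alkyne carbon, C5, carries a pyridine ring, joined through the ring carbon opposite the ring nitrogen. At the saddle point the reacting atoms form a ring of five atoms: S9, O1, C6, C8 and C5. With C6-O1 broken, O1 is bonded to sulfur alone, and O1-S9 rises to a double bond. C8-C6 rises to a double bond, and C5-C8, triple in the reactant, is a double bond in the product. New in the product `[CH2:6]=[C:8]=[C:5](c1ccncc1)[S:9](C)(=O)=[O:1]` is the allene unit of C5, C8 and C6, with C6 as its methylene end; C5 now bears S9 beside the pyridine ring, and S9 bears two oxo oxygens. The two barriers are taken from the reactant at its lowest located minimum; one level serves throughout, B3LYP-D3(BJ)/def2-SVP, for geometries and harmonic frequencies too; free energies are for an ideal gas at 1 atm, 298.15 K; in this class one molecule passes through the saddle point. A free energy of activation holds more than the electronic barrier: the changes in zero-point energy and thermal enthalpy, and the entropy change times minus the temperature. This step's barrier goes from 33.0 kcal/mol in electronic energy to 35.4 kcal/mol in free energy: by +2.4 kcal/mol. 30 steps counted for the class: a median correction of +1.6 kcal/mol, four in five between 0.0 kcal/mol and +2.3 kcal/mol; this step's correction lies over that range. An estimate for a further step of the class: its electronic barrier and 1.6 kcal/mol on top, give or take 1.6 kcal/mol; at least four counted steps in five bear that out. The rule's answer for this step is 34.6 kcal/mol, the calculated barrier 35.4 kcal/mol; they part by 0.8 kcal/mol: inside the margin; the margin is the greater distance from the median to an end of the range, so a step past the end nearer the median may still fall inside it. Oxidised sulfur needs a larger basis than def2-SVP. With the geometries unchanged, a better level, ωB97M-V/def2-TZVP, gives this step an electronic barrier of 27.3 kcal/mol.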